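Study notes, starting at the reactant end of the path, where every bond still stands as drawn in `CS[C:4](=[S:9])[O:6][c:7]1ccc(C(F)F)cc1`. Read that structure slowly. C4 is the central carbon: it carries the methylthio group, a double bond to S9 and a single bond to O6. O6 in turn is joined to C7, a carbon of the six-membered benzene ring, and the difluoromethyl group stands on the ring carbon para to C7. S9 has no partner other than C4.

The whole change, as drawn: `CS[C:4](=[S:9])[O:6][c:7]1ccc(C(F)F)cc1>>CS[C:4]([S:9][c:7]1ccc(C(F)F)cc1)=[O:6]`. The step drawn here, read from left to right, is a 1,3 shift of an aryl group from oxygen to sulfur in O-aryl thiono compounds. Both sides hold the same atoms, so this is one molecule rearranging, with nothing added or lost.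

On the right-hand side S9 is joined to both C4 and C7, O6 is joined to C4 alone, and the methylthio group still stands on C4. Two drawn bonds are at stake at C7: C7-S9 forms and C7-O6 breaks. At C4 the drawing shifts as well: C4-S9 drops to a single bond and O6-C4 rises to a double bond. So the atom to track is C7, a ring carbon that passes from O6 to S9, and C4 is bonded to O6 and S9 on both sides of the arrow. The ring and its difluoromethyl group stay as drawn on both sides.

What I want from the path: the place of the transition state, its height, and the energy between the two ends. Two conventions for these notes. What follows is electronic energy at B3LYP-D3(BJ)/def2-SVP in the gas phase, with each barrier counted from the minimum at the reactant end of the path, wherever nothing else is named. By bond order is meant the Wiberg bond order in the IAO basis, by charge the IAO charge.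

Start with C7 and its distances to S9 and O6. 1% of the way along the stretch of the path in which the bonds change, the electronic energy at B3LYP-D3(BJ)/def2-SVP in the gas phase lies 15.5 kcal/mol above the minimum at the reactant end of the path; C7-S9 measures 2.61 Å (bond order 0.06), C7-O6 measures 1.46 Å (0.90).

Where does the transition state lie? The transition state comes at 48% of the stretch of the path in which the bonds change. Early or late is judged here by the bond orders: on average the two forming and breaking bonds have come 53% of their way at the transition state (early under 40%, late over 60%), which makes it central; the place on the way, in per cent of the stretch, is a second measure. The path has a single stage.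

How high does the saddle point stand? The calculation puts the step at a barrier of 39.4 kcal/mol at B3LYP-D3(BJ)/def2-SVP in the gas phase, in electronic energy, above the minimum at the reactant end of the path. Beside it goes a barrier of 40.5 kcal/mol at ωB97M-V/def2-TZVP//B3LYP-D3(BJ)/def2-SVP in the gas phase, in electronic energy, above the minimum at the reactant end of the path.

Now C7 once more, with S9 and O6 in view. 49% of the way along the stretch of the path in which the bonds change, the electronic energy at B3LYP-D3(BJ)/def2-SVP in the gas phase lies 39.4 kcal/mol above the minimum at the reactant end of the path; C7-S9 measures 2.29 Å (bond order 0.56), C7-O6 measures 1.87 Å (0.41). At 49% of that stretch the path is not yet at its end: the energy there lies 53.2 kcal/mol above the minimum at the product end of the path. The calculation finds a -13.8 kcal/mol reaction energy at B3LYP-D3(BJ)/def2-SVP in the gas phase, in electronic energy, between the minima at the two ends of the path.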